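Which bonds have to be made and broken in `C[C@@:6]1(c2ncco2)[CH:9]=[CH:3][CH2:5][S:8]1(=O)=O>>C/[C:6](c1ncco1)=[CH:9]/[CH:3]=[CH2:5].O=[S:8]=O`, and what barrier does the step have? The step drawn here, read from left to right, is a cheletropic loss of sulfur dioxide from a 3-sulfolene to a diene. Two bonds break, C6-S8 and C5-S8, and both belong to the sulfur atom S8. No pair of atoms that stood apart in the reactant is joined: what has to be made is bond order within the carbon chain. C6-C9 rises to a double bond, C3-C5 rises to a double bond, and C9-C3 drops to a single bond.

The reactant `C[C@@:6]1(c2ncco2)[CH:9]=[CH:3][CH2:5][S:8]1(=O)=O` is a cyclic sulfone with a five-membered ring that runs from S8 through C6, C9, C3 and C5 back to S8. S8 carries two oxo oxygens beside its two ring carbons. C9 and C3 each bear one hydrogen and share the ring's double bond. C5 is a methylene carbon. C6 is a quaternary stereocentre: its four neighbours are S8, C9, a methyl group and an oxazole ring. The oxazole is attached through its carbon between the ring nitrogen and the ring oxygen, and none of its bonds changes in this step. The two carbons bonded to sulfur thus differ as drawn: C6 carries two carbon substituents, C5 two hydrogens.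

The products are sulfur dioxide, `O=S=O`, and the open-chain diene `[CH2:5]=[CH:3]/[CH:9]=[C:6](/C)c1ncco1`. New in the diene are the double bonds C6-C9 and C3-C5: C6 now bears the methyl group and the oxazole ring at one end of the chain, and C5 is a terminal methylene at the other.

Barriers from the reactant at its lowest located minimum, in electronic energy, in the gas phase, on geometries optimised at B3LYP-D3(BJ)/def2-SVP. +2.8 kcal/mol: by so much this step's barrier moves from M06-2X/def2-TZVP, 29.9 kcal/mol, to ωB97M-V/def2-TZVP, 32.7 kcal/mol. The class's own record, 477 steps computed alike: a median move of +2.1 kcal/mol, eight of ten from +1.7 kcal/mol to +2.7 kcal/mol: this step lies over the upper end of that span. The barrier at M06-2X/def2-TZVP with the class's median added came within 0.6 kcal/mol of the barrier at ωB97M-V/def2-TZVP in eight of ten or more of these steps: allow for as much on a next step of the class. For this step the sum is 32.0 kcal/mol and the barrier at ωB97M-V/def2-TZVP 32.7 kcal/mol: 0.7 kcal/mol apart, outside the allowance.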